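Take the step `COC(=O)C[C:5]#[C:3][CH2:7][O:8][CH:2]=[CH2:1]>>COC(=O)C[C:5]([CH2:1][CH:2]=[O:8])=[C:3]=[CH2:7]`. The alkyne carbon C5 carries a methylene group, and that methylene carries the methyl ester, so one carbon stands between the ester group and the reacting atoms. The other alkyne carbon, C3, carries the methylene carbon C7, and C7 is joined to the oxygen O8. O8 in turn bears a vinyl group: C2 is the inner carbon, bonded to O8, and C1 is the terminal methylene. The starting material is therefore a propargyl vinyl ether with an ester arm on the other end of the alkyne.

Read along the chain and you pass C1, C2, O8, C7, C3 and C5. The two ends of that run, C1 and C5, are the carbons that must meet. The right side of the arrow says what else has to happen. C5 now holds C1, and that new arm ends in an aldehyde, with C2 doubly bonded to O8. C7 has parted from its oxygen and stands as the terminal methylene of an allene, with C3 in the middle and C5 at the other end. One carbon-carbon bond is made and one carbon-oxygen bond is lost, while the vinyl double bond and the alkyne triple bond are both rewritten. No atom enters or leaves and no hydrogen changes place, so the product is an isomer of the starting material, and neither side bears a formal charge. The ester group and its methylene stay as drawn, and C5 ends up with two carbon arms, one to the ester and one to the aldehyde, each through a methylene. At the transition state the reacting atoms form a ring of six atoms.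

Energies are electronic, at B3LYP-D3(BJ)/def2-SVP; the barrier is counted from the minimum at the reactant end of the path; each number in a solvent rests on single points at the gas-phase geometries and is set against the gas phase; 0.5 kcal/mol or less counts as about the same. The calculation finds for this rearrangement a barrier of 25.5 kcal/mol in the gas phase. With the conductor-like model, acetonitrile raises the barrier by 1.3 kcal/mol; toluene raises it by 0.7 kcal/mol. With SMD, acetonitrile raises the barrier by 1.4 kcal/mol; toluene raises it by 0.6 kcal/mol. The conductor-like model and SMD lie within 0.5 kcal/mol of each other in the barrier, for each solvent. Charges are IAO charges. The labelled atoms are the vinyl carbons C1 and C2, the oxygen O8, the methylene carbon C7 and the alkyne carbons C3 and C5; at them C1-C5 forms, O8-C7 breaks, C2-O8 and C7-C3 each rise to a double bond, C1-C2 drops to a single bond and C3-C5 drops to a double bond. The labelled atoms bear 0.15 e more charge, whatever its sign, at the transition state than at the reactant end of the path. Take 100 steps computed alike whose labelled atoms bear over 0.10 e more charge, signs aside, at the transition state: acetonitrile in the conductor-like model lowers the barrier in 64 of them, leaves it about the same in 20 and raises it in 16; this step is among the 16 with the higher barrier; in SMD acetonitrile raises this step's barrier.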